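Question: in the step `COC(=O)[C@H:1]([CH3:9])[N+:8](C)(C)[O-:5]>>COC(=O)[CH:1]=[CH2:9].C[N:8](C)[OH:5]`, which bonds between the named atoms are made and broken, and what stands on each side?

The step drawn here, read from left to right, is a Cope elimination.

H9-O5 forms, while H9-C9 and C1-N8 break: one new bond and two lost ones. H9 passes from C9 to O5. C9-C1 rises to a double bond.

The left side holds one molecule, an amine oxide. Its C1 is a stereocentre and carries one hydrogen, the methyl ester group, C9 and N8. C9 is a methyl carbon, and H9 is one of its three hydrogens. N8 bears a formal positive charge and carries two methyl groups in addition to C1 and O5. O5 bears a formal negative charge and is bound to N8 alone. The molecule has no net charge.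

The right side holds two neutral molecules. One is methyl acrylate, `[CH2:9]=[CH:1]C(=O)OC`, in which C9 is a methylene end and C1 carries one hydrogen and the ester group. The other is dimethylhydroxylamine, `C[N:8](C)[OH:5]`, in which N8 carries its two methyl groups and O5, and O5 carries the former H9.

Each reaction energy is taken between the separate, relaxed molecules of the two sides; the comparison is of electronic energies in the gas phase; one set of geometries, optimised at B3LYP-D3(BJ)/def2-SVP, serves both levels.

For this step the calculation gives a reaction energy of -2.2 kcal/mol at B3LYP/def2-SVP and of 5.7 kcal/mol at B3LYP-D3(BJ)/def2-SVP; the shift is +7.9 kcal/mol; the reaction energy's sign turns between the two levels.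

Within the class, over 61 counted steps, the shift has its median at +8.2 kcal/mol; +6.5 kcal/mol to +10.3 kcal/mol holds eight of ten; this step is among those counted and lies inside that span.

With a further step of this class in hand, its reaction energy at B3LYP/def2-SVP plus 8.2 kcal/mol stands for the one at B3LYP-D3(BJ)/def2-SVP, with a margin of 2.1 kcal/mol (how far that span reaches from its median); what the margin covers is the shift's spread among the counted steps, not the error of either level.

Applied to this step, the rule turns -2.2 kcal/mol into 6.0 kcal/mol (plus 8.2 kcal/mol); the calculation at B3LYP-D3(BJ)/def2-SVP has 5.7 kcal/mol, a gap of 0.3 kcal/mol, inside the margin.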